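I start with what is drawn. The reactant is `C/[CH:7]=[CH:2]\[C:4](N)=[CH2:3]`. Four carbons make the reacting chain: C3, C4, C2, C7. C3 is a methylene end. C4 carries the amino group. C2 carries only hydrogen. C7 carries a methyl group, and that methyl sits cis to the C4 branch across the C2-C7 double bond.

The product is `C[CH:7]1[CH2:3][C:4](N)=[CH:2]1`. I compare the two drawings. C7-C3 forms, so a ring of four atoms closes. C4-C3 drops to a single bond. C4-C2 rises to a double bond. C2-C7 drops to a single bond. Nothing breaks outright. The amino group stays on C4 and the methyl stays on C7.

What would one expect from this alone? The forecaster reasoned that a conjugated chain is given up for a small ring, so the product should lie above the reactant. It reasoned that such a step should cost a lot of energy. The forecaster thought the amino group might ease the reorganisation somewhat, and it thought the methyl group would add little cost. The forecaster concluded that the transition state should look like the product, with the ring already largely in place. It also expected the new bond and the shift of the double bonds to go in one motion, with no intermediate on the way.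

Now I walk the path. I need conventions first. On energies: what follows is electronic energy at B3LYP-D3(BJ)/def2-SVP in the gas phase wherever nothing else is named, with each barrier counted from the minimum at the reactant end of the path. On bonds: the bond orders are of Wiberg's kind, in the IAO basis.

I watch the two chain ends, C7 and C3, at the start of the stretch. 1% into the stretch of the path in which the bonds change, the electronic energy at B3LYP-D3(BJ)/def2-SVP in the gas phase stands at 20.7 kcal/mol above the minimum at the reactant end of the path; C7-C3 is 2.60 Å long (bond order 0.12).

Next I ask where the top of the path sits. The calculation gives this: the transition state lies at 53% of the stretch of the path in which the bonds change. On its position: the blind forecast that the transition state would be late does not hold: judged by how far the bond changes have come, the transition state is central.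

How high is that top? The calculation gives a 45.2 kcal/mol barrier in electronic energy above the minimum at the reactant end of the path at B3LYP-D3(BJ)/def2-SVP in the gas phase. A second level, on the same geometry, gives a 46.3 kcal/mol barrier in electronic energy above the minimum at the reactant end of the path at ωB97M-V/def2-TZVP//B3LYP-D3(BJ)/def2-SVP in the gas phase. On the height: the blind forecast of 40.0 kcal/mol for the barrier in electronic energy above the minimum at the reactant end of the path at B3LYP-D3(BJ)/def2-SVP in the gas phase came out 5.2 kcal/mol too low.

I move past the top and look at C7 and C3 again, close to the product end. 95% into the stretch of the path in which the bonds change, the electronic energy at B3LYP-D3(BJ)/def2-SVP in the gas phase stands at 23.8 kcal/mol above the minimum at the reactant end of the path; C7-C3 is 1.82 Å long (bond order 0.91).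

One question is left: how many stages does the path have? On that, the blind forecast that the path would run in one stage holds: the path runs in one stage.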